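Trifluoromethyl member: `FC(F)(F)[C@@H:4]1[CH:9]=[CH:5][CH:2]=[CH:8]1>>FC(F)(F)[C:4]1=[CH:9][CH:5]=[CH:2][CH2:8]1`

Fluoro member: `F[C@@H:4]1[CH:9]=[CH:5][CH:2]=[CH:8]1>>F[C:4]1=[CH:9][CH:5]=[CH:2][CH2:8]1`

The two reactions drawn here belong to one class: read from left to right, each is a [1,5]-sigmatropic hydrogen shift.

One change separates the two structures: the trifluoromethyl member carries a trifluoromethyl group where the fluoro member carries a fluorine atom. Each reactant is a cyclopentadiene, a five-membered carbon ring with two double bonds and one saturated ring carbon. That saturated carbon is C4, and it holds H4 and the varied group. In both members H4-C4 breaks and H4-C8 forms, and C8 is a ring neighbour of C4. C4-C9 and C5-C2 rise to double bonds; C9-C5 and C2-C8 drop to single bonds. The varied group sits directly on C4, an atom that loses a bond, and it stays there. Each product is a cyclopentadiene too: the group stands on the double-bonded carbon C4, and C8 is the ring's methylene carbon, holding the former H4 and its original hydrogen.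

Two barriers that lie 1.0 kcal/mol or less apart count as too close to call; electronic energy and the gas phase apply to every barrier here; the energies at both levels rest on the geometries optimised at B3LYP-D3(BJ)/def2-SVP; for either member a barrier is the height above the reactant at its lowest located minimum.

For the trifluoromethyl member the barrier at B3LYP-D3(BJ)/def2-SVP is 27.1 kcal/mol, for the fluoro member it is 25.5 kcal/mol; the gap is 1.6 kcal/mol, and the lower barrier is the fluoro member's.

The trifluoromethyl member's barrier stands at 28.2 kcal/mol and the fluoro member's at 27.9 kcal/mol at B3LYP-D3(BJ)/def2-TZVP: the two lie 0.3 kcal/mol apart, too close to call.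

Between B3LYP-D3(BJ)/def2-SVP and B3LYP-D3(BJ)/def2-TZVP the two barriers move by +1.1 kcal/mol (the trifluoromethyl member) and +2.4 kcal/mol (the fluoro member); with its sign, as the fluoro member's barrier less the trifluoromethyl member's, the gap reads -1.6 kcal/mol and then -0.3 kcal/mol: a move of 1.3 kcal/mol.

With 146 pairs of 105 reactions of this class counted, the same change of level moves a barrier by 1.5 kcal/mol in the median and a pair's gap by 0.2 kcal/mol, sizes without sign; eight of ten gaps move by 0.4 kcal/mol or less; among the 58 pairs with a called gap at B3LYP-D3(BJ)/def2-SVP the order is the same at B3LYP-D3(BJ)/def2-TZVP for 51, the other way round for none and too close to call for 7; this pair is among those counted.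

Where a further pair of the class comes in, the gap at B3LYP-D3(BJ)/def2-SVP stands for the gap at B3LYP-D3(BJ)/def2-TZVP, give or take 0.4 kcal/mol in eight cases of ten; the barriers themselves move at least twice as far: 1.5 kcal/mol in the median against 0.2 kcal/mol; the 0.4 kcal/mol comes from the spread of the gaps' moves and says nothing of the error of either level.

Worked on this pair: a move of 1.3 kcal/mol, beyond the allowance of 0.4 kcal/mol; the fluoro member has the lower barrier at B3LYP-D3(BJ)/def2-SVP; at B3LYP-D3(BJ)/def2-TZVP the two are too close to call.

How often such an estimate holds was counted on some computed cases of the class; for further cases it may hold less often.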